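A: The forecaster could see the structures, the bonds that change, the level, the medium and what was asked. It could see no number from the calculation.

B: Then start with the structures.

A: The step as drawn is `O=[c:2]1[o:1][c:6](-c2ccc(Cc3ccccc3)o2)[n:5][s:8]1>>O=[C:2]=[O:1].c1ccc(Cc2ccc([C:6]#[N+:5][S-:8])o2)cc1`. The step drawn here, read from left to right, is a loss of carbon dioxide from a 1,3,4-oxathiazol-2-one to a nitrile sulfide.

B: What can be read off the drawing?

A: The reactant has a five-membered ring. O1 and S8 are both bonded to C2, which also carries the exocyclic oxygen. C6 is bonded to O1 and N5 and carries a furan ring, and that furan bears a benzyl group. N5 is joined to S8. C6-O1 and S8-C2 break. Carbon dioxide takes C2 and O1, while C6, N5 and S8 make up the nitrile sulfide.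

B: What did the forecaster make of that?

A: The forecaster reasoned that stable carbon dioxide would favour the step. It argued that the high-energy nitrile sulfide would cost energy on the way. It thought the furan would lower the barrier slightly by conjugating with the developing carbon-nitrogen triple bond.

B: And the two breaking bonds?

A: The forecaster expected C6-O1 to stretch readily because that ring bond would be the more polar one and the one the furan donor assists. It expected S8-C2 to break softly as C2 moved toward the linear cumulene.

B: And the saddle point as a whole?

A: The forecaster reasoned that both fragments would be partly formed there, so it pictured a central transition state.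

B: Now the calculation. What sort of saddle point is it?

A: The optimised structure has a single imaginary frequency of 434i cm-1, and the path has a single stage.

B: How is the motion shared in that mode?

A: C6-O1 makes up 61% of the stretching of the two breaking bonds in the imaginary mode, and S8-C2 makes up 39% of the stretching of the two breaking bonds in the imaginary mode.

B: Take the carbon-oxygen bond by itself.

A: The ring has C6-O1 measuring 1.37 Å at the reactant end of the path, and the saddle point has C6-O1 measuring 2.04 Å at the transition state. The forecast of 1.90 Å for C6-O1 was 0.14 Å too short, which counts as a hit.

B: And the sulfur side?

A: Here the ring has S8-C2 measuring 1.79 Å at the reactant end of the path, and the saddle point has S8-C2 measuring 2.20 Å at the transition state. For the sulfur-carbon distance, the forecast of 2.20 Å for S8-C2 was exactly right, which counts as a hit.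

B: How far have the bonds come?

A: The bond orders are of Wiberg's kind, in the IAO basis and the charges are IAO charges, at B3LYP-D3(BJ)/def2-SVP. The breaking bonds carry a C6-O1 bond order of 0.28 at the transition state and an S8-C2 bond order of 0.52. The neighbouring ring bonds carry a C6-N5 bond order of 2.20 and a C2-O1 bond order of 1.54. C6-O1 stands at 73% of its change in bond order, and S8-C2 stands at 50% of its change in bond order. The two breaking bonds have made 61% of their change in bond order on average. The blind forecast that the transition state would be central does not hold: this is a late transition state.

B: What do the charges on the departing ends look like?

A: On the carbon of the carbon dioxide there is C2 with a charge of 0.37 e at the reactant end of the path, then C2 with a charge of 0.51 e at the transition state. On the sulfur there is S8 with a charge of 0.35 e at the reactant end of the path, then S8 with a charge of 0.11 e at the transition state.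

B: Now the energies. Where do the two sides of the step stand?

A: The level is ωB97M-V/def2-TZVP//B3LYP-D3(BJ)/def2-SVP in the gas phase and the energies are given in electronic energy, unless something else is named; a barrier is counted from the reactant at its lowest located minimum. For the overall step the calculation gives a reaction energy in electronic energy between the separate, relaxed molecules of the two sides at ωB97M-V/def2-TZVP//B3LYP-D3(BJ)/def2-SVP in the gas phase that comes to 21.8 kcal/mol.

B: And the climb to the saddle point?

A: On the geometries optimised at B3LYP-D3(BJ)/def2-SVP, the saddle point's and those of the minima on both sides, the barrier in electronic energy above the reactant at its lowest located minimum in the gas phase comes to 35.0 kcal/mol at B3LYP-D3(BJ)/def2-SVP, 34.4 kcal/mol at B3LYP-D3(BJ)/def2-TZVP, 41.8 kcal/mol at M06-2X/def2-TZVP, 42.0 kcal/mol at PBE0-D3(BJ)/def2-TZVP and 42.7 kcal/mol at ωB97M-V/def2-TZVP. The blind forecast of 31.0 kcal/mol for the barrier in electronic energy above the reactant at its lowest located minimum at ωB97M-V/def2-TZVP//B3LYP-D3(BJ)/def2-SVP in the gas phase was 11.7 kcal/mol too low.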